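`F/[CH:4]=[CH:5]/[CH2:8][Si:6](F)(F)F>>F[C@H:4]([CH:5]=[CH2:8])[Si:6](F)(F)F`

`F[Si:6](F)(F)[CH2:8]/[CH:5]=[CH:4]/c1cccnc1>>F[Si:6](F)(F)[C@@H:4](c1cccnc1)[CH:5]=[CH2:8]`

Read from left to right, both reactions drawn here are of one class: each is a 1,3-silyl shift of an allylsilane.

The single change lies on C4: the fluoro member bears a fluorine atom there, and the 3-pyridyl member bears a 3-pyridyl group, bonded through a ring carbon. The ring of that group has six atoms, one of them nitrogen. The rest of each reactant is the same: a chain of three carbons, C4, C5 and C8, with a double bond drawn between C4 and C5 and a methylene group at C8 that holds a trifluorosilyl group through Si6. In both reactions, silicon passes from one end of the chain to the other: the Si6-C4 bond forms and the Si6-C8 bond breaks. In the same step, C5-C4 drops to a single bond and C8-C5 rises to a double bond. Si6 keeps its three fluorine atoms. The changed group stands directly on C4, the atom that gains the bond to Si6. In each product, C4 is a saturated carbon with four different substituents: hydrogen, the trifluorosilyl group, the changed group, and a vinyl group made up of C5 and C8. Each product is drawn with one configuration at C4, and C8 is now a terminal methylene group.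

Two barriers that lie 1.0 kcal/mol or less apart count as too close to call; every barrier below is an electronic energy in the gas phase; each structure is the one optimised at B3LYP-D3(BJ)/def2-SVP, whatever the level of its energy; for either member a barrier is the height above the reactant at its lowest located minimum.

At B3LYP/def2-SVP, the fluoro member has a barrier of 54.4 kcal/mol and the 3-pyridyl member one of 49.6 kcal/mol: the two lie 4.8 kcal/mol apart, and the 3-pyridyl member has the lower barrier.

The fluoro member comes to a barrier of 53.6 kcal/mol at B3LYP-D3(BJ)/def2-SVP, the 3-pyridyl member to one of 47.6 kcal/mol, a gap of 6.0 kcal/mol with the 3-pyridyl member as the lower.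

Set against B3LYP/def2-SVP, B3LYP-D3(BJ)/def2-SVP moves the fluoro member's barrier by -0.8 kcal/mol and the 3-pyridyl member's by -2.0 kcal/mol; taken as the 3-pyridyl member's barrier less the fluoro member's, the gap is -4.8 kcal/mol at B3LYP/def2-SVP and -6.0 kcal/mol at B3LYP-D3(BJ)/def2-SVP, a move of 1.2 kcal/mol.

With 245 pairs of 186 reactions of this class counted, a barrier's move has a median size of 2.0 kcal/mol, a gap's move one of 0.4 kcal/mol, and eight of ten gaps move by no more than 0.8 kcal/mol; where the gap is called at B3LYP/def2-SVP, in 158 pairs, the order holds at B3LYP-D3(BJ)/def2-SVP in 145, turns in none and is too close to call in 13; this pair is among those counted.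

For a further pair of this class, the estimate of the gap at B3LYP-D3(BJ)/def2-SVP is the gap at B3LYP/def2-SVP, to within 0.8 kcal/mol in eight cases of ten; a barrier by itself moves by 2.0 kcal/mol in the median, at least twice as far as a gap (0.4 kcal/mol); these numbers leave aside how near either level comes to the truth.

This pair's own move of the gap, 1.2 kcal/mol, lies beyond the 0.8 kcal/mol of eight in ten; the pair's order holds: the 3-pyridyl member has the lower barrier at B3LYP/def2-SVP and at B3LYP-D3(BJ)/def2-SVP.

How often such an estimate holds was counted on some computed cases of the class; for further cases it may hold less often.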